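The ring of atoms in which the bonds change is the place to start, and the reaction as drawn holds it: `Clc1ccc([CH:3]=[N+:5]=[N-:9])cc1.C/[CH:2]=[CH:1]/C=O>>C[C@H:2]1[N:9]=[N:5][C@@H:3](c2ccc(Cl)cc2)[C@@H:1]1C=O`. At the saddle point the reacting atoms C3, N5, N9, C2 and C1 form a ring of five atoms. As drawn, from left to right, this step is a 1,3-dipolar cycloaddition of a diazo compound to an alkene.

Which bonds must change? In the diazo compound, C3 bears the chlorophenyl ring and is bonded to N5, the middle nitrogen, and N9 is the terminal nitrogen. In the alkene, C2 carries the methyl group and C1 carries the carbonyl group. Two bonds form: C3-C1 is a new bond, and N9-C2 is the other. C3-N5 drops to a single bond, and so does C1-C2. The carbonyl group on C1 is s-trans at the saddle point, with its oxygen on the side of its bond to C1 away from the double bond C1-C2.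

Where do the structures come from? The saddle point and the minima on both sides were optimised at B3LYP-D3(BJ)/def2-SVP in the gas phase. Every other level in this text is a single point on those structures. That leaves three open matters: what barrier each level gives, what reaction energy each level gives, and how far each barrier lies from the one at the level of the geometry.

How high is the barrier at the level of the geometry? Unless something else is named, an energy here is an electronic energy at B3LYP-D3(BJ)/def2-SVP in the gas phase and a barrier is counted from the separated molecules. For the step as drawn, the calculation arrives at a 10.0 kcal/mol barrier at B3LYP-D3(BJ)/def2-SVP in the gas phase, in electronic energy, above the separated molecules.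

What do the other four levels give? They come here one functional after another, and the names sharing a functional stand together. The opening single point yields a 17.5 kcal/mol barrier at B3LYP/6-31G(d)//B3LYP-D3(BJ)/def2-SVP in the gas phase, in electronic energy, above the separated molecules. The next one yields a 12.8 kcal/mol barrier at B3LYP-D3(BJ)/def2-TZVP//B3LYP-D3(BJ)/def2-SVP in the gas phase, in electronic energy, above the separated molecules. Turning to another functional, the computed value is a 9.1 kcal/mol barrier at PBE0-D3(BJ)/def2-SVP//B3LYP-D3(BJ)/def2-SVP in the gas phase, in electronic energy, above the separated molecules. The last single point returns a 13.1 kcal/mol barrier at ωB97X-D/def2-SVP//B3LYP-D3(BJ)/def2-SVP in the gas phase, in electronic energy, above the separated molecules.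

What happens to the reaction energy across the same levels? At the level of the geometry, the two sides of the step are separated by a -25.2 kcal/mol reaction energy at B3LYP-D3(BJ)/def2-SVP in the gas phase, in electronic energy, between the separate, relaxed molecules of the two sides. The opening single point yields a -20.6 kcal/mol reaction energy at B3LYP/6-31G(d)//B3LYP-D3(BJ)/def2-SVP in the gas phase, in electronic energy, between the separate, relaxed molecules of the two sides. The next one yields a -20.6 kcal/mol reaction energy at B3LYP-D3(BJ)/def2-TZVP//B3LYP-D3(BJ)/def2-SVP in the gas phase, in electronic energy, between the separate, relaxed molecules of the two sides. Then comes a -33.5 kcal/mol reaction energy at PBE0-D3(BJ)/def2-SVP//B3LYP-D3(BJ)/def2-SVP in the gas phase, in electronic energy, between the separate, relaxed molecules of the two sides. The last single point returns a -33.6 kcal/mol reaction energy at ωB97X-D/def2-SVP//B3LYP-D3(BJ)/def2-SVP in the gas phase, in electronic energy, between the separate, relaxed molecules of the two sides.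

How far does each barrier lie from the one at the level of the geometry? Taking the levels in the same order, in electronic energy in the gas phase, the change from B3LYP-D3(BJ)/def2-SVP to B3LYP/6-31G(d)//B3LYP-D3(BJ)/def2-SVP raises the barrier, counted from the separated molecules, by 7.5 kcal/mol. Next, in electronic energy in the gas phase, the change from B3LYP-D3(BJ)/def2-SVP to B3LYP-D3(BJ)/def2-TZVP//B3LYP-D3(BJ)/def2-SVP raises the barrier, counted from the separated molecules, by 2.8 kcal/mol. For the third single point, in electronic energy in the gas phase, the change from B3LYP-D3(BJ)/def2-SVP to PBE0-D3(BJ)/def2-SVP//B3LYP-D3(BJ)/def2-SVP moves the barrier, counted from the separated molecules, by 0.9 kcal/mol: the two values count as about the same. For the fourth, in electronic energy in the gas phase, the change from B3LYP-D3(BJ)/def2-SVP to ωB97X-D/def2-SVP//B3LYP-D3(BJ)/def2-SVP raises the barrier, counted from the separated molecules, by 3.1 kcal/mol. Outside that comparison, for steps of this kind the more reliable ωB97M-V/def2-TZVP puts the reaction energy about 11 kcal/mol lower than B3LYP-D3(BJ)/def2-TZVP does, which would make it about -32 kcal/mol for this step. ωB97M-V/def2-TZVP also gives this step a barrier of 13.7 kcal/mol.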